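`C[Si](C)(C)/[CH:1]=[CH:5]/[C:8](C)=[CH2:4].N#C[C:7]#[CH:2]`

How high is the barrier of this step, and which number should I quote?

Let's start with the drawing. A trimethylsilyl group sits on C1, a methyl group on C8 and a cyano group on C7, while C4 is a methylene end and C2 carries only a hydrogen: `C[Si](C)(C)/[CH:1]=[CH:5]/[C:8](C)=[CH2:4].N#C[C:7]#[CH:2]>>C[Si](C)(C)[C@H:1]1[CH:5]=[C:8](C)[CH2:4][CH:2]=[C:7]1C#N`. The new bonds are C4-C2 and C1-C7, and they close a ring of six atoms. C8-C5 rises to a double bond. C4-C8 and C5-C1 each drop to a single bond, and C2-C7 drops to a double bond. The step drawn here, read from left to right, is a Diels-Alder reaction with an alkyne as the dienophile.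

Now think through what one might expect from these structures alone. The forecaster reasoned that the alkyne trades a strong pi bond for two sigma bonds. It expected a large release of energy from that trade. The forecaster argued that the diene must give up its conjugation, and it expected the new ring to keep back part of the gain. For the barrier, the forecaster reasoned that the cyano group lowers the unoccupied orbital of the alkyne. The forecaster assumed that the silyl and methyl groups raise the occupied orbital of the diene. That pairing should be favourable. An alkyne was thought to be somewhat less reactive than a comparably activated alkene.

Before any number, one thing to fix: the setting, unless another is named: electronic energy, ωB97M-V/def2-TZVP//B3LYP-D3(BJ)/def2-SVP, the gas phase, with a barrier measured from the separated molecules. The calculation gives a barrier that comes to 19.6 kcal/mol in electronic energy above the separated molecules at ωB97M-V/def2-TZVP//B3LYP-D3(BJ)/def2-SVP in the gas phase. As for the climb itself, the blind forecast of 21.0 kcal/mol for the barrier in electronic energy above the separated molecules at ωB97M-V/def2-TZVP//B3LYP-D3(BJ)/def2-SVP in the gas phase turned out 1.4 kcal/mol too high, which counts as a hit.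

Your second question needs some patience, since each number below quotes the same saddle point in a different way. Zero-point energy is the vibrational energy that a molecule keeps even in its lowest state. That term brings us to a barrier that comes to 20.3 kcal/mol in electronic energy with zero-point energy above the separated molecules at ωB97M-V/def2-TZVP//B3LYP-D3(BJ)/def2-SVP in the gas phase. Enthalpy comes next, with a barrier that comes to 19.8 kcal/mol in enthalpy above the separated molecules at ωB97M-V/def2-TZVP//B3LYP-D3(BJ)/def2-SVP in the gas phase. Free energy then gives a barrier that comes to 31.7 kcal/mol in free energy (harmonic, 1 atm) above the separated molecules at ωB97M-V/def2-TZVP//B3LYP-D3(BJ)/def2-SVP in the gas phase. Treating the low modes after Grimme gives a barrier that comes to 32.1 kcal/mol in free energy (low modes after Grimme, 1 atm) above the separated molecules at ωB97M-V/def2-TZVP//B3LYP-D3(BJ)/def2-SVP in the gas phase. A change of standard state turns the harmonic value into a barrier that comes to 29.8 kcal/mol in free energy (harmonic, 1 M) above the separated molecules at ωB97M-V/def2-TZVP//B3LYP-D3(BJ)/def2-SVP in the gas phase. The same change turns the Grimme value into a barrier that comes to 30.2 kcal/mol in free energy (low modes after Grimme, 1 M) above the separated molecules at ωB97M-V/def2-TZVP//B3LYP-D3(BJ)/def2-SVP in the gas phase.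

So far every count has begun at the separated molecules. The two partners can also sit together as a complex, and the count can begin there. That start gives a barrier that comes to 21.1 kcal/mol in electronic energy above the complex of the two partners at ωB97M-V/def2-TZVP//B3LYP-D3(BJ)/def2-SVP in the gas phase. From the same start we also have a barrier that comes to 23.0 kcal/mol in free energy (low modes after Grimme, 1 atm) above the complex of the two partners at ωB97M-V/def2-TZVP//B3LYP-D3(BJ)/def2-SVP in the gas phase.

Finally, let's see where the step leads. On the overall energy change, the blind forecast of -41.0 kcal/mol for the reaction energy in electronic energy between the separate, relaxed molecules of the two sides at ωB97M-V/def2-TZVP//B3LYP-D3(BJ)/def2-SVP in the gas phase turned out 28.4 kcal/mol too high. The path closes with a reaction energy of -67.9 kcal/mol in electronic energy between the minima at the two ends of the path at ωB97M-V/def2-TZVP//B3LYP-D3(BJ)/def2-SVP in the gas phase. The two sides show a reaction energy of -69.4 kcal/mol in electronic energy between the separate, relaxed molecules of the two sides at ωB97M-V/def2-TZVP//B3LYP-D3(BJ)/def2-SVP in the gas phase. Next comes a reaction energy of -67.3 kcal/mol in electronic energy between the minima at the two ends of the path at B3LYP-D3(BJ)/def2-SVP in the gas phase.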